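`N#CC[C@@H:3]1[CH:8]=[CH:6][CH2:2][O:9][C:7]1=O`

Two bonds have to break: C3-C7 and C2-O9. No bond forms between atoms that were apart. Instead, C3-C8 rises to a double bond, C6-C2 rises to a double bond and O9-C7 rises to a double bond, while C8-C6 drops to a single bond.

I check that against the drawing. The starting ring `N#CC[C@@H:3]1[CH:8]=[CH:6][CH2:2][O:9][C:7]1=O` has six atoms: C3, C8, C6, C2, O9 and C7. C3 carries the cyanomethyl group, and C7 carries the carbonyl oxygen. I cut C3-C7 and C2-O9, and the ring opens into two molecules. One is the diene `[CH2:2]=[CH:6]/[CH:8]=[CH:3]/CC#N`, with the cyanomethyl group still on C3. The other is carbon dioxide, `O=[C:7]=[O:9]`, built from C7, O9 and the carbonyl oxygen.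

One saddle point joins these two sides. It and the minima on both sides were optimised at B3LYP-D3(BJ)/def2-SVP. Now my questions. How much does the barrier depend on the level? How high is the saddle point? What does the reaction energy come to?

Before any number, I fix my convention. Unless something else is named, an energy here is an electronic energy at B3LYP-D3(BJ)/def2-SVP in the gas phase, and a barrier is counted from the reactant at its lowest located minimum.

Two other levels are single points on those same structures. I take the change of basis set, then the change of both functional and basis set. Here is the change of basis set: going from B3LYP-D3(BJ)/def2-SVP to B3LYP-D3(BJ)/6-31G(d)//B3LYP-D3(BJ)/def2-SVP, in electronic energy in the gas phase, moves the barrier, counted from the reactant at its lowest located minimum, by 1.0 kcal/mol, which counts as about the same. I commit to that and turn to the remaining level. For that one, going from B3LYP-D3(BJ)/def2-SVP to ωB97X-D/6-311+G(d,p)//B3LYP-D3(BJ)/def2-SVP, in electronic energy in the gas phase, raises the barrier, counted from the reactant at its lowest located minimum, by 3.2 kcal/mol.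

Now I want the heights themselves, in that same order, beginning from the geometry's own level. On the geometries optimised at B3LYP-D3(BJ)/def2-SVP, the saddle point's and those of the minima on both sides, the barrier in electronic energy above the reactant at its lowest located minimum in the gas phase comes to 38.9 kcal/mol at B3LYP-D3(BJ)/def2-SVP, 37.9 kcal/mol at B3LYP-D3(BJ)/6-31G(d) and 42.1 kcal/mol at ωB97X-D/6-311+G(d,p).

That leaves the two ends of the step, the ring on one side and the diene with carbon dioxide on the other. I start again from the geometry's own level and write down a reaction energy in electronic energy between the separate, relaxed molecules of the two sides at B3LYP-D3(BJ)/def2-SVP in the gas phase that comes to 0.3 kcal/mol. Next I note a reaction energy in electronic energy between the separate, relaxed molecules of the two sides at B3LYP-D3(BJ)/6-31G(d)//B3LYP-D3(BJ)/def2-SVP in the gas phase that comes to 1.4 kcal/mol. My final entry is a reaction energy in electronic energy between the separate, relaxed molecules of the two sides at ωB97X-D/6-311+G(d,p)//B3LYP-D3(BJ)/def2-SVP in the gas phase that comes to -1.8 kcal/mol.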